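`c1ccc([C:3]([C:4]2=[C:8]([CH3:9])CCC2)=[O:1])cc1`

The molecule holds a five-membered ring with one double bond. The carbonyl carbon C3 carries a phenyl group and the oxygen O1, and C3 is also bonded to the ring carbon C4. C4 is double-bonded to C8, and C8 carries the methyl carbon C9. The step as drawn is `c1ccc([C:3]([C:4]2=[C:8]([CH3:9])CCC2)=[O:1])cc1>>c1ccc(/[C:3](=[C:4]2\CCC[C:8]2=[CH2:9])[OH:1])cc1`.

Which bonds change? H9-C9 breaks and H9-O1 forms. In the drawn product, C9-C8 rises to a double bond and C4-C3 rises to a double bond, while C8-C4 drops to a single bond and C3-O1 drops to a single bond. The step drawn here, read from left to right, is a [1,5] sigmatropic shift of hydrogen from a methyl group, cis to the carbonyl group, to the oxygen of an enone or enal, giving a dienol.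

What is the barrier of this step, and how far does its number move with the kind of energy and with the point from which it is counted?

Unless something else is named, barriers are counted from the reactant at its lowest located minimum and given in electronic energy, in the gas phase, at ωB97M-V/def2-TZVP//B3LYP-D3(BJ)/def2-SVP. The calculation gives a barrier of 31.9 kcal/mol in electronic energy above the reactant at its lowest located minimum at ωB97M-V/def2-TZVP//B3LYP-D3(BJ)/def2-SVP in the gas phase.

What happens when the bare electronic energy gives way to other kinds of energy? With zero-point energy included, the step shows a barrier of 29.1 kcal/mol in electronic energy with zero-point energy above the reactant at its lowest located minimum at ωB97M-V/def2-TZVP//B3LYP-D3(BJ)/def2-SVP in the gas phase. Enthalpy gives a barrier of 28.4 kcal/mol in enthalpy above the reactant at its lowest located minimum at ωB97M-V/def2-TZVP//B3LYP-D3(BJ)/def2-SVP in the gas phase. Free energy in the harmonic treatment gives a barrier of 30.1 kcal/mol in free energy (harmonic, 1 atm) above the reactant at its lowest located minimum at ωB97M-V/def2-TZVP//B3LYP-D3(BJ)/def2-SVP in the gas phase.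

The treatment of low modes after Grimme places the entropy of each vibration between that of a harmonic oscillator and that of a free rotor, the softer the vibration the closer to the rotor, while zero-point energy and enthalpy stay harmonic. This treatment gives a barrier of 29.8 kcal/mol in free energy (low modes after Grimme, 1 atm) above the reactant at its lowest located minimum at ωB97M-V/def2-TZVP//B3LYP-D3(BJ)/def2-SVP in the gas phase.

The standard state is the remaining choice. The harmonic treatment then has a barrier of 30.1 kcal/mol in free energy (harmonic, 1 M) above the reactant at its lowest located minimum at ωB97M-V/def2-TZVP//B3LYP-D3(BJ)/def2-SVP in the gas phase. The treatment after Grimme has a barrier of 29.8 kcal/mol in free energy (low modes after Grimme, 1 M) above the reactant at its lowest located minimum at ωB97M-V/def2-TZVP//B3LYP-D3(BJ)/def2-SVP in the gas phase.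

From where is the barrier counted? The step starts from one molecule, and two zeros are open: the reactant at its lowest located minimum, and the minimum at the reactant end of the path. From the second of these, the calculation has a barrier of 30.7 kcal/mol in electronic energy above the minimum at the reactant end of the path at ωB97M-V/def2-TZVP//B3LYP-D3(BJ)/def2-SVP in the gas phase.

Where does the step lead? The step has a reaction energy of 11.4 kcal/mol in electronic energy between the minima at the two ends of the path at B3LYP-D3(BJ)/def2-SVP in the gas phase. The same step shows a reaction energy of 11.9 kcal/mol in electronic energy between the minima at the two ends of the path at ωB97M-V/def2-TZVP//B3LYP-D3(BJ)/def2-SVP in the gas phase.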